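Let us look at what sits on the reacting atoms in `[CH:2]#[N+:9][NH-:7].C[Si](C)(C)OC[C:3]#[CH:4]>>C[Si](C)(C)OC[c:3]1[cH:2][n:9][nH:7][cH:4]1`. On the left, C2 carries one hydrogen and N7 carries one hydrogen. N9 stands between them with the formal positive charge, and N7 has the formal negative one. On the alkyne, C4 carries a hydrogen, and C3 carries a methylene arm whose oxygen is capped by a trimethylsilyl group. Two bonds form: C2-C3 and N7-C4. The product is a pyrazole, a ring of five atoms with the silyloxymethyl arm on it.

As drawn, from left to right, this step is a 1,3-dipolar cycloaddition of a nitrile imine to an alkyne.

From the structures one would expect an unusually reactive dipole with both ends unsubstituted. The forecaster judged that the saturated arm would leave the alkyne electronically almost neutral. It expected the main cost of the barrier to be bending the linear dipole. It also reasoned that joining C2 to C3 and N7 to C4 should carry a penalty against the opposite sense. For the end of the step, the forecaster reasoned that two pi bonds would become two sigma bonds and that a charge-separated dipole would become a pyrazole ring. It concluded that the step should be strongly downhill.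

Now we need a convention: unless something else is named, an energy here is an electronic energy at ωB97M-V/def2-TZVP on geometries from B3LYP-D3(BJ)/def2-SVP in the gas phase and a barrier is counted from the separated molecules. The calculation gives a 6.5 kcal/mol barrier above the separated molecules, in electronic energy at ωB97M-V/def2-TZVP//B3LYP-D3(BJ)/def2-SVP in the gas phase. The blind forecast of 10.5 kcal/mol for the barrier in electronic energy above the separated molecules at ωB97M-V/def2-TZVP//B3LYP-D3(BJ)/def2-SVP in the gas phase came out 4.0 kcal/mol too high.

This is one saddle point, and we can quote it in several ways. Including the zero-point term, we stand at a 7.9 kcal/mol barrier above the separated molecules, in electronic energy with zero-point energy at ωB97M-V/def2-TZVP//B3LYP-D3(BJ)/def2-SVP in the gas phase. Next on the board comes a 7.2 kcal/mol barrier above the separated molecules, in enthalpy at ωB97M-V/def2-TZVP//B3LYP-D3(BJ)/def2-SVP in the gas phase.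

The next quantity is the one that enters the rate: the difference between the saddle point and the separated reactants at a chosen temperature and standard state.

Our first entry of that kind is a 20.0 kcal/mol barrier above the separated molecules, in free energy (harmonic, 1 atm) at ωB97M-V/def2-TZVP//B3LYP-D3(BJ)/def2-SVP in the gas phase. Changing the treatment of the low modes gives a 20.3 kcal/mol barrier above the separated molecules, in free energy (low modes after Grimme, 1 atm) at ωB97M-V/def2-TZVP//B3LYP-D3(BJ)/def2-SVP in the gas phase. Changing the standard state, we write down an 18.1 kcal/mol barrier above the separated molecules, in free energy (harmonic, 1 M) at ωB97M-V/def2-TZVP//B3LYP-D3(BJ)/def2-SVP in the gas phase. With both changes we reach an 18.4 kcal/mol barrier above the separated molecules, in free energy (low modes after Grimme, 1 M) at ωB97M-V/def2-TZVP//B3LYP-D3(BJ)/def2-SVP in the gas phase.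

Now we keep the geometries and change the method. Side by side, the barrier in electronic energy above the separated molecules in the gas phase, always with the saddle point and the minima on both sides as optimised at B3LYP-D3(BJ)/def2-SVP, comes to 3.1 kcal/mol at B3LYP-D3(BJ)/def2-SVP, 5.2 kcal/mol at M06-2X/6-311+G(d,p), 6.5 kcal/mol at ωB97X-D/6-311+G(d,p) and 6.5 kcal/mol at ωB97M-V/def2-TZVP. Set against B3LYP-D3(BJ)/def2-SVP, M06-2X/6-311+G(d,p)//B3LYP-D3(BJ)/def2-SVP raises the barrier, counted from the separated molecules, by 2.1 kcal/mol; both barriers are in electronic energy in the gas phase. Set against B3LYP-D3(BJ)/def2-SVP, ωB97X-D/6-311+G(d,p)//B3LYP-D3(BJ)/def2-SVP raises the barrier, counted from the separated molecules, by 3.4 kcal/mol; both barriers are in electronic energy in the gas phase.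

Where does the step lead? The path ends with a reaction energy of -106.5 kcal/mol between the minima at the two ends of the path, in electronic energy at ωB97M-V/def2-TZVP//B3LYP-D3(BJ)/def2-SVP in the gas phase. We also have a reaction energy of -102.9 kcal/mol between the minima at the two ends of the path, in electronic energy at B3LYP-D3(BJ)/def2-SVP in the gas phase. The relaxed partners give a reaction energy of -112.2 kcal/mol between the separate, relaxed molecules of the two sides, in electronic energy at ωB97M-V/def2-TZVP//B3LYP-D3(BJ)/def2-SVP in the gas phase. The blind forecast of -78.0 kcal/mol for the reaction energy in electronic energy between the separate, relaxed molecules of the two sides at ωB97M-V/def2-TZVP//B3LYP-D3(BJ)/def2-SVP in the gas phase came out 34.2 kcal/mol too high.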